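I read the drawing first. The 4-fluorophenyl member is `C[c:8]1[n:1][n:9][n:3](-c2ccc(F)cc2)[n:7]1` and the 4-cyanophenyl member is `C[c:8]1[n:1][n:9][n:3](-c2ccc(C#N)cc2)[n:7]1`. Each has a five-membered ring of one carbon and four nitrogens. C8 carries a methyl group. N3 carries the aryl ring. Those are the groups on the reacting atoms. C8-N1 breaks. N3-N9 breaks. N1 and N9 leave as dinitrogen. The 4-fluorophenyl member ends as `CC#[N+][N-]c1ccc(F)cc1`, the 4-cyanophenyl member as `CC#[N+][N-]c1ccc(C#N)cc1`.

Now the one change. I fix where it sits. It stands on no reacting atom. It is the para group on the aryl ring, fluorine in one member and cyano in the other, and that ring hangs on N3.

What would one expect from this alone? The forecaster reasoned that N3 would gather electron density as the ring opens. It reasoned that this charge would sit para to the group, and that a group accepting density by conjugation should stabilise the transition state more than the reactant. The cyano group was thought to do just that. The forecaster judged fluorine to have a weak net effect that partly cancels itself. The forecaster expected the 4-cyanophenyl member to reach its transition state more easily. The forecaster reasoned that the charge on N3 would be only partial there, so the stabilisation should be a fraction of what a full anion would show.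

I need energies now, and unless something else is named, an energy here is an electronic energy at ωB97M-V/def2-TZVP on geometries from B3LYP-D3(BJ)/def2-SVP in the gas phase, and a barrier is counted from the minimum at the reactant end of the path. Direction first. The blind forecast that the 4-cyanophenyl member would have the lower barrier holds: the barrier in electronic energy above the minimum at the reactant end of the path at ωB97M-V/def2-TZVP//B3LYP-D3(BJ)/def2-SVP in the gas phase for the 4-fluorophenyl member, 46.8 kcal/mol, is higher than that for the 4-cyanophenyl member, 44.4 kcal/mol. The blind forecast of 1.5 kcal/mol for the gap by which the 4-cyanophenyl member would lie below the other, both barriers taken in electronic energy above the minimum at the reactant end of the path at ωB97M-V/def2-TZVP//B3LYP-D3(BJ)/def2-SVP in the gas phase, came out 0.9 kcal/mol too small, which counts as a hit. Going from one member to the other, the barrier in electronic energy above the minimum at the reactant end of the path at ωB97M-V/def2-TZVP//B3LYP-D3(BJ)/def2-SVP in the gas phase of the 4-cyanophenyl member lies 2.4 kcal/mol below that of the 4-fluorophenyl member.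

Now each transition state. The varied group hangs on N3 through the ring. The bond I ask about is N3-N9, then C8-N1. I settle the terms: the bond orders are of Wiberg's kind, in the IAO basis, at B3LYP-D3(BJ)/def2-SVP. Both bonds go into one comparison, and the two members are about the same in the C8-N1 distance, the N3-N9 distance, the share of its change in bond order that C8-N1 has made and the share of its change in bond order that N3-N9 has made, all at the transition state. I place each saddle point on its path: the transition state is late in both members.

Where does the step end? The reaction energy in electronic energy between the minima at the two ends of the path at ωB97M-V/def2-TZVP//B3LYP-D3(BJ)/def2-SVP in the gas phase for the 4-cyanophenyl member, 17.0 kcal/mol, is lower than that for the 4-fluorophenyl member, 21.1 kcal/mol.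

One last look at the barriers, on the method that made the geometries. I note a barrier of 39.1 kcal/mol in electronic energy above the minimum at the reactant end of the path at B3LYP-D3(BJ)/def2-SVP in the gas phase for the 4-fluorophenyl member. Beside it I set a barrier of 36.8 kcal/mol in electronic energy above the minimum at the reactant end of the path at B3LYP-D3(BJ)/def2-SVP in the gas phase for the 4-cyanophenyl member.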